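`C[C:6](O)=[O:5].C[CH:2]=[O:9]`

Four atoms carry all the bonding changes of this step: C6 and O5, the carbonyl carbon and carbonyl oxygen of the acid `CC(=O)O`, and C2 and O9, the carbonyl carbon and oxygen of the aldehyde `CC=O`. In the labelled equation `C[C:6](O)=[O:5].C[CH:2]=[O:9]>>C[C@H:2]1[O:9][C@@:6](C)(O)[O:5]1` the two carbonyl groups meet head to tail. C6-O9 forms and O5-C2 forms, and the product `C[C@H:2]1[O:9][C@@:6](C)(O)[O:5]1` holds both new links. In the same step C6-O5 drops to a single bond, and C2-O9 drops to a single bond. At the saddle point the reacting atoms form a ring of four. The hydroxyl group and the methyl group on C6 stay where they were, as does the methyl group on C2.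

The stationary points of this step were optimised at B3LYP-D3(BJ)/def2-SVP in the gas phase, and each of the two further levels was applied as a single point on those structures. What this case can show is narrow. How high does the barrier stand at the level of the geometry? What do the two other levels give for it? By how much does the number move when the level is exchanged? A convention comes before any value: unless something else is named, an energy here is an electronic energy at B3LYP-D3(BJ)/def2-SVP in the gas phase, and a barrier is counted from the separated molecules.

For the closing of the ring the calculation gives a 37.7 kcal/mol barrier in electronic energy above the separated molecules at B3LYP-D3(BJ)/def2-SVP in the gas phase. On the same optimised structures the calculation then gives a 38.4 kcal/mol barrier in electronic energy above the separated molecules at M06-2X/def2-TZVP//B3LYP-D3(BJ)/def2-SVP in the gas phase. The third treatment yields a 37.3 kcal/mol barrier in electronic energy above the separated molecules at ωB97M-V/def2-TZVP//B3LYP-D3(BJ)/def2-SVP in the gas phase.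

The shifts against the level of the geometry are taken in the same order. According to the calculation, going from B3LYP-D3(BJ)/def2-SVP to M06-2X/def2-TZVP//B3LYP-D3(BJ)/def2-SVP, in electronic energy in the gas phase, moves the barrier, counted from the separated molecules, by 0.7 kcal/mol, which counts as about the same. For the remaining level, going from B3LYP-D3(BJ)/def2-SVP to ωB97M-V/def2-TZVP//B3LYP-D3(BJ)/def2-SVP, in electronic energy in the gas phase, moves the barrier, counted from the separated molecules, by 0.4 kcal/mol, which counts as about the same.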